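`CC[N:9]=[N+:8]=[N-:6].Fc1cccc([C:4]#[CH:2])c1>>CC[n:9]1[n:8][n:6][c:4](-c2cccc(F)c2)[cH:2]1`

`CC[N:9]=[N+:8]=[N-:6].c1coc([C:4]#[CH:2])n1>>CC[n:9]1[n:8][n:6][c:4](-c2ncco2)[cH:2]1`

One class holds both reactions shown: taken from left to right as drawn, either one is a 1,3-dipolar cycloaddition of an azide to an alkyne.

The single change between the two reactions is the group on C4: a 3-fluorophenyl group in the 3-fluorophenyl member, an oxazol-2-yl group in the oxazol-2-yl member. The 3-fluorophenyl group is a six-membered carbon ring with fluorine meta to the bond to C4; the oxazol-2-yl group is a five-membered ring joined to C4 through the carbon between its oxygen and its nitrogen. On the left-hand side of each reaction stand two molecules: ethyl azide, with the ethyl group on N9 of the chain N9, N8, N6, and a terminal alkyne, with the triple bond C2-C4 and a hydrogen on C2. On the right-hand side stands one molecule, a triazole whose five-membered ring runs N9, N8, N6, C4, C2. Two bonds are new in both reactions, N9-C2 and N6-C4. As drawn, no pair of atoms loses its connection; the triple bond C2-C4 is gone, and C2 and C4 remain neighbours in the ring. The changed group sits directly on C4, an atom whose bonds change: on the left-hand side on an alkyne carbon, on the right-hand side on the ring carbon bonded to N6 and C2.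

A difference of 1.0 kcal/mol or less is too close to call; above that, the lower reaction energy is the more negative or less positive one; for both members the reaction energy is taken between the separate, relaxed molecules of the two sides, right-hand side less left-hand side; neither the level nor the medium changes: each number is a reaction energy at B3LYP-D3(BJ)/def2-SVP in the gas phase; the same structures, optimised at B3LYP-D3(BJ)/def2-SVP, are used for both kinds of energy, and the harmonic frequencies come from that level; the conditions behind a free energy are an ideal gas at 1 atm for each molecule, and 298.15 K; where two molecules become one, the free motion of two is traded for vibration in one, and the entropy so lost puts the reaction energy in free energy above the electronic one. Taken in electronic energy, the reaction energy is -76.5 kcal/mol in the 3-fluorophenyl member's case and -78.4 kcal/mol in the oxazol-2-yl member's: the oxazol-2-yl member is lower in reaction energy by 1.9 kcal/mol. The 3-fluorophenyl member's reaction energy in free energy amounts to -58.9 kcal/mol, the oxazol-2-yl member's to -60.4 kcal/mol; the two differ by 1.5 kcal/mol, with the oxazol-2-yl member the lower. The difference, the oxazol-2-yl member's reaction energy less the 3-fluorophenyl member's, is itself a reaction energy: that of a formal exchange, the oxazol-2-yl member's reaction run forwards and the 3-fluorophenyl member's run backwards. From electronic energy to free energy, +17.6 kcal/mol is the shift of the 3-fluorophenyl member's reaction energy and +18.0 kcal/mol that of the oxazol-2-yl member's: the difference goes from -1.9 kcal/mol to -1.5 kcal/mol, a change of 0.4 kcal/mol. The count for this class covers 420 pairs built from 327 reactions: one reaction energy shifts by 18.2 kcal/mol and a pair's difference by 0.4 kcal/mol (median sizes); in eight pairs out of ten the difference changes by 0.8 kcal/mol at most; for the 264 pairs that can be ranked in electronic energy, the ranking in free energy is the same in 225, reversed in none and too close to call in 39; that count includes this pair. For a pair of the class that was not counted, the difference in electronic energy serves as the estimate in free energy, to within 0.8 kcal/mol eight times out of ten; in 225 of the 264 ranked pairs the lower member stays the same; for a single reaction energy the median shift is 18.2 kcal/mol, two times the difference's 0.4 kcal/mol or more; the accuracy of the harmonic treatment is not what these counts test. In this pair the difference changes by 0.4 kcal/mol, within the rule's 0.8 kcal/mol; the oxazol-2-yl member stays the lower member, in electronic energy and in free energy.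

How often such an estimate holds was counted on some computed cases of the class; for further cases it may hold less often.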